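Which bonds change in `c1ccc([N-:1][N+:2]#[CH:8])cc1.COB(OC)[C:4]#[CH:6]>>COB(OC)[c:4]1[cH:8][n:2][n:1](-c2ccccc2)[cH:6]1`, and how far does its barrier depend on the calculation behind it?

The bonds to be made are C8-C4 and N1-C6, and the triple bonds C8-N2 and C4-C6 have to give up their triple character. As drawn, from left to right, this step is a 1,3-dipolar cycloaddition of a nitrile imine to an alkyne.

The nitrile imine is `[CH:8]#[N+:2][N-:1]c1ccccc1`. Its chain runs from N1 through N2 to C8. N1 carries the phenyl group and a formal negative charge, N2 carries a formal positive charge, and C8 bears one hydrogen. The alkyne is `[CH:6]#[C:4]B(OC)OC`. Its C4 carries a boron atom with two methoxy groups on it, and its C6 bears one hydrogen. The two molecules join end to end: C8 of the chain meets C4, the carbon with the boron group, and N1, the nitrogen with the phenyl group, meets C6, the carbon with the hydrogen. The product `COB(OC)[c:4]1[cH:8][n:2][n:1](-c2ccccc2)[cH:6]1` is new by one ring, closed through N1, N2, C8, C4 and C6, with the boron group on C4 and the phenyl group on N1, and it carries no formal charges.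

Both barriers are electronic energies in the gas phase, counted from the separated molecules, on geometries from B3LYP-D3(BJ)/def2-SVP. From B3LYP-D3(BJ)/def2-SVP to B3LYP-D3(BJ)/def2-TZVP this step's barrier goes from 3.2 kcal/mol to 5.4 kcal/mol: by +2.2 kcal/mol. The class's own record, 112 steps computed alike: a median move of +2.5 kcal/mol, eight of ten from +2.0 kcal/mol to +3.6 kcal/mol: this step lies inside that span. Take the barrier at B3LYP-D3(BJ)/def2-SVP of a next step computed alike and add the median of its class; the barrier at B3LYP-D3(BJ)/def2-TZVP should lie within 1.1 kcal/mol of that: in the class itself that held for eight of ten or more of the steps. With nothing added this step's barrier at B3LYP-D3(BJ)/def2-SVP lies 2.2 kcal/mol from the one at B3LYP-D3(BJ)/def2-TZVP; the class's median brings it to 5.7 kcal/mol, which is 0.3 kcal/mol off: within the allowance. This step does not belong to the 112 steps counted.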